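What stands on the reacting atoms? The step is drawn as `O=C[C:6]([CH:7]=[CH2:2])=[CH2:4].Fc1c(F)c(F)c(C[CH:5]=[O:3])c(F)c1F>>O=C[C:6]1=[CH:7][CH2:2][C@H:5](Cc2c(F)c(F)c(F)c(F)c2F)[O:3][CH2:4]1`. In the diene, C6 carries a formyl group and is bonded to the terminal C4 and to C7, and C7 leads on to the other terminus, C2. In the aldehyde, C5 is double-bonded to O3 and bears a methylene that leads to a pentafluorophenyl ring. Which bonds have to change? C2-C5 and C4-O3 form, and the product has a six-membered ring that contains O3. C5-O3 drops to a single bond. C2-C7 and C6-C4 each drop to a single bond, and C7-C6 rises to a double bond. The step drawn here, read from left to right, is a hetero-Diels-Alder reaction of a diene with a heterodienophile.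

The forecaster reasoned that the formyl group left the diene electron-poor. It reasoned that the aldehyde carbon was electron-poor as well. The orbital match should then be mediocre, and the barrier should stand above that of a well-matched all-carbon cycloaddition. The forecaster argued that a carbon-oxygen double bond was strong and that the new carbon-oxygen single bond was comparatively weak. It expected less energy to be released than in a carbon-carbon analogue, though the formyl group conjugated with the remaining ring alkene should help.

How high is the climb, and counted how? Unless something else is named, an energy here is an electronic energy at ωB97M-V/def2-TZVP on geometries from B3LYP-D3(BJ)/def2-SVP in the gas phase and a barrier is counted from the separated molecules. The calculation finds a barrier that comes to 18.5 kcal/mol above the separated molecules, in electronic energy at ωB97M-V/def2-TZVP//B3LYP-D3(BJ)/def2-SVP in the gas phase. The blind forecast of 27.0 kcal/mol for the barrier in electronic energy above the separated molecules at ωB97M-V/def2-TZVP//B3LYP-D3(BJ)/def2-SVP in the gas phase was 8.5 kcal/mol too high.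

Is that the only number worth asking for? Zero-point energy is the vibrational energy that a molecule keeps even at absolute zero. Counting it yields a barrier that comes to 20.9 kcal/mol above the separated molecules, in electronic energy with zero-point energy at ωB97M-V/def2-TZVP//B3LYP-D3(BJ)/def2-SVP in the gas phase. Enthalpy comes next, with a barrier that comes to 19.8 kcal/mol above the separated molecules, in enthalpy at ωB97M-V/def2-TZVP//B3LYP-D3(BJ)/def2-SVP in the gas phase. What of free energy? The harmonic treatment brings a barrier that comes to 35.8 kcal/mol above the separated molecules, in free energy (harmonic, 1 atm) at ωB97M-V/def2-TZVP//B3LYP-D3(BJ)/def2-SVP in the gas phase. And the low modes? Their treatment after Grimme gives a barrier that comes to 36.3 kcal/mol above the separated molecules, in free energy (low modes after Grimme, 1 atm) at ωB97M-V/def2-TZVP//B3LYP-D3(BJ)/def2-SVP in the gas phase. Does the standard state matter? The harmonic form now stands at a barrier that comes to 33.9 kcal/mol above the separated molecules, in free energy (harmonic, 1 M) at ωB97M-V/def2-TZVP//B3LYP-D3(BJ)/def2-SVP in the gas phase, and the Grimme form at a barrier that comes to 34.4 kcal/mol above the separated molecules, in free energy (low modes after Grimme, 1 M) at ωB97M-V/def2-TZVP//B3LYP-D3(BJ)/def2-SVP in the gas phase.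

Does the method matter as well? Keeping the structures of the saddle point and of the minima on both sides as B3LYP-D3(BJ)/def2-SVP gave them, the barrier in electronic energy above the separated molecules in the gas phase is 11.4 kcal/mol at B3LYP-D3(BJ)/def2-SVP, 10.1 kcal/mol at PBE0-D3(BJ)/def2-SVP, 18.3 kcal/mol at ωB97X-D/6-311+G(d,p), 20.3 kcal/mol at ωB97X-D/def2-TZVP and 18.5 kcal/mol at ωB97M-V/def2-TZVP. Each shift can be stated on its own. Here, from B3LYP-D3(BJ)/def2-SVP to PBE0-D3(BJ)/def2-SVP//B3LYP-D3(BJ)/def2-SVP the barrier, counted from the separated molecules, falls by 1.3 kcal/mol; both barriers are in electronic energy in the gas phase. Next, from B3LYP-D3(BJ)/def2-SVP to ωB97X-D/6-311+G(d,p)//B3LYP-D3(BJ)/def2-SVP the barrier, counted from the separated molecules, rises by 6.9 kcal/mol; both barriers are in electronic energy in the gas phase. Then, from B3LYP-D3(BJ)/def2-SVP to ωB97X-D/def2-TZVP//B3LYP-D3(BJ)/def2-SVP the barrier, counted from the separated molecules, rises by 8.9 kcal/mol; both barriers are in electronic energy in the gas phase.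

Where does the step lead? The path closes with a -19.0 kcal/mol reaction energy between the minima at the two ends of the path, in electronic energy at ωB97M-V/def2-TZVP//B3LYP-D3(BJ)/def2-SVP in the gas phase. The geometry's own method reports a -17.9 kcal/mol reaction energy between the minima at the two ends of the path, in electronic energy at B3LYP-D3(BJ)/def2-SVP in the gas phase. The two sides also show a -32.7 kcal/mol reaction energy between the separate, relaxed molecules of the two sides, in electronic energy at ωB97M-V/def2-TZVP//B3LYP-D3(BJ)/def2-SVP in the gas phase. The blind forecast of -18.0 kcal/mol for the reaction energy in electronic energy between the separate, relaxed molecules of the two sides at ωB97M-V/def2-TZVP//B3LYP-D3(BJ)/def2-SVP in the gas phase was 14.7 kcal/mol too high.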